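Which bonds have to be made and broken, named by their atom labels, in `Fc1ccc([C:5]#[N+:8][CH2-:9])cc1.N#CC[N:1]=[CH2:2]>>N#CC[N:1]1[CH2:9][N:8]=[C:5](c2ccc(F)cc2)[CH2:2]1`, and what stands at the reacting atoms?

The step drawn here, read from left to right, is a 1,3-dipolar cycloaddition of a nitrile ylide to an imine.

C5-C2 and C9-N1 are the two bonds that form, and each joins an atom of one reactant to an atom of the other. None of the drawn bonds is broken outright. C2-N1 drops to a single bond. The triple bond between C5 and N8 of the ylide is drawn as a double bond on the product side.

The ylide, `Fc1ccc([C:5]#[N+:8][CH2-:9])cc1`, has a reacting chain of three heavy atoms, C5, N8 and C9. N8 bears a formal positive charge and is singly bonded to C9, a methylene end with a formal negative charge. C5 carries a benzene ring with a fluorine atom in the para position.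

The imine, `N#CC[N:1]=[CH2:2]`, offers a double bond between N1 and C2. C2 is a methylene end, and N1 carries a cyanomethyl group, whose methylene links N1 to the cyano group.

The product, `N#CC[N:1]1[CH2:9][N:8]=[C:5](c2ccc(F)cc2)[CH2:2]1`, has no formal charges. It contains a five-membered ring that runs from N1 through C9, N8, C5 and C2 and back to N1. In this ring, C9 is a methylene between the two nitrogens, and C2 is a methylene between N1 and C5.

The comparison is of electronic energies in the gas phase; one set of geometries, optimised at B3LYP-D3(BJ)/def2-SVP, serves both levels; reaction energies are differences between the separate, relaxed molecules of the two sides.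

For this step the calculation gives a reaction energy of -66.2 kcal/mol at B3LYP-D3(BJ)/def2-SVP and of -60.2 kcal/mol at B3LYP-D3(BJ)/def2-TZVP, a shift of +6.0 kcal/mol.

Over 45 counted steps of this class, the median shift is +5.9 kcal/mol, with eight of ten between +5.2 kcal/mol and +7.0 kcal/mol; among those counted, this step lies inside that span.

For a further step of this class, add 5.9 kcal/mol to its reaction energy at B3LYP-D3(BJ)/def2-SVP to estimate the one at B3LYP-D3(BJ)/def2-TZVP, usually to within 1.1 kcal/mol (how far that span reaches from its median); the margin is on the shift between the two levels alone, not on how accurate either level is.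

On this step: -66.2 kcal/mol plus 5.9 kcal/mol gives -60.3 kcal/mol; the calculation at B3LYP-D3(BJ)/def2-TZVP has -60.2 kcal/mol; the difference, 0.1 kcal/mol, is inside the margin.

How often such an estimate holds was counted on some computed cases of the class; for further cases it may hold less often.

B3LYP-D3(BJ)/def2-TZVP puts this step's reaction energy too high: on the same geometries ωB97M-V/def2-TZVP gives -70.5 kcal/mol.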